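The isobutyl member is drawn as `[CH3:9][OH:6].COC[C:7](CC(C)C)=[O:1]>>[CH2:9]=[O:6].COC[C@H:7](CC(C)C)[OH:1]`, and the cyclobutyl member as `[CH3:9][OH:6].COC[C:7](C1CCC1)=[O:1]>>[CH2:9]=[O:6].COC[C@@H:7](C1CCC1)[OH:1]`. Read from left to right, both reactions drawn here are of one class: each is an uncatalysed transfer of two hydrogens from an alcohol to a carbonyl group.

The only change between the two drawings is the group on C7: the isobutyl member has an isobutyl group there, the cyclobutyl member a cyclobutyl group, joined through one of its ring carbons. The cyclobutyl group is a ring of four carbons. C7 is the carbonyl carbon of the ketone and one of the reacting atoms, so the changed group sits directly on an atom that gains a bond. C7 also bears a methoxymethyl group, the same in both ketones, and this ether stays untouched. The other reactant in both members is methanol, with C9 as its carbon and O6 as its oxygen. H9 moves from C9 to C7, and H6 moves from O6 to O1, the ketone oxygen. In bond terms, H9-C9 and O6-H6 break, while H9-C7 and H6-O1 form. C9-O6 rises to a double bond, and C7-O1 drops to a single bond. The products of both members are formaldehyde and a secondary alcohol, in which C7 carries the former H9 and the hydroxyl group O1-H6 beside the group that differs.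

The barriers are given in electronic energy, all of them at B3LYP-D3(BJ)/def2-SVP; at 1.0 kcal/mol or less a gap counts as too close to call; no structure is optimised anew in the solvent model: the geometries are the gas-phase ones; for either member a barrier is the height above the separated molecules. In the gas phase the calculation gives 22.3 kcal/mol for the isobutyl member and 20.6 kcal/mol for the cyclobutyl member; the cyclobutyl member's is the lower by 1.7 kcal/mol. The isobutyl member comes to a barrier of 24.8 kcal/mol in a conductor-like polarizable continuum model of acetonitrile, the cyclobutyl member to one of 23.3 kcal/mol: the two lie 1.5 kcal/mol apart, and the cyclobutyl member has the lower barrier. Between the gas phase and the conductor-like model of acetonitrile the two barriers move by +2.5 kcal/mol (the isobutyl member) and +2.7 kcal/mol (the cyclobutyl member); the cyclobutyl member's barrier less the isobutyl member's makes a gap of -1.7 kcal/mol before the change and of -1.5 kcal/mol after, a move of 0.2 kcal/mol. With 250 pairs of 226 reactions of this class counted, the median size of a barrier's move is 2.4 kcal/mol, that of a gap's move 0.4 kcal/mol; 0.9 kcal/mol or less is the move of eight gaps in ten; the order that is called in the gas phase, in 136 pairs, stands in the conductor-like model of acetonitrile in 111, is turned round in none and is too close to call in 25; this pair is one of those counted. With a further pair of the class in view, the gap in the gas phase carries over to the conductor-like model of acetonitrile as it is, within 0.9 kcal/mol in eight cases of ten; a barrier by itself moves by 2.4 kcal/mol in the median, at least twice as far as a gap (0.4 kcal/mol); how true the continuum model is lies outside these numbers. With 0.2 kcal/mol, the move of this pair's gap lies within the allowance of 0.9 kcal/mol; the cyclobutyl member has the lower barrier in the gas phase and in the conductor-like model of acetonitrile alike: the order holds.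

How often such an estimate holds was counted on some computed cases of the class; for further cases it may hold less often.

The gas-phase barriers are better taken from ωB97M-V/def2-TZVP, which on the same geometries gives 31.3 kcal/mol for the isobutyl member and 29.9 kcal/mol for the cyclobutyl member.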